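`C[C:5]1(C)[S:3][CH:4]=[CH:8][CH:7]=[C:1]1c1ccccc1`

Two methyl groups sit on the saturated ring carbon C5, which is bonded to S3 and to C1. C1 carries the phenyl group. The ring runs on from C1 through C7 and C8 to C4, and C4 is bonded to S3, so the ring has six atoms. The step reads `C[C:5]1(C)[S:3][CH:4]=[CH:8][CH:7]=[C:1]1c1ccccc1>>C[C:5](C)=[C:1](c1ccccc1)/[CH:7]=[CH:8]\[CH:4]=[S:3]`. The step drawn here, read from left to right, is a six-electron ring opening of a 2H-thiopyran, in which the bond from sulfur to the saturated ring carbon breaks, to an open-chain thiocarbonyl compound with a cis middle double bond. As drawn, S3-C5 breaks. S3-C4, C5-C1 and C7-C8 each rise to a double bond, while C1-C7 and C8-C4 each drop to a single bond.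

From the structures one would expect two opposing influences. The forecaster reasoned that the new carbon-sulfur pi bond would be weak compared with the single bond it replaces. The forecaster thought that the ring should enjoy some conjugative stabilization of its own. The tetrasubstituted C5-C1 double bond was expected to stabilize the open form. The forecaster argued that an oxygen analog would gain a strong driving force from its carbonyl, but that the sulfur case would lack it. The open form should therefore lie above the ring. The forecaster concluded that the opening should be slowed because it runs toward a weaker pi bond.

Heights now need a common footing. The level is ωB97M-V/def2-TZVP//B3LYP-D3(BJ)/def2-SVP in the gas phase and the energies are given in electronic energy, unless something else is named; a barrier is counted from the reactant at its lowest located minimum. For the climb to the saddle point, the calculation gives a barrier of 30.7 kcal/mol in electronic energy above the reactant at its lowest located minimum at ωB97M-V/def2-TZVP//B3LYP-D3(BJ)/def2-SVP in the gas phase. The blind forecast of 27.0 kcal/mol for the barrier in electronic energy above the reactant at its lowest located minimum at ωB97M-V/def2-TZVP//B3LYP-D3(BJ)/def2-SVP in the gas phase lies 3.7 kcal/mol under the calculated value.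

The count can also start at the foot of the path itself, which yields a barrier of 30.7 kcal/mol in electronic energy above the minimum at the reactant end of the path at ωB97M-V/def2-TZVP//B3LYP-D3(BJ)/def2-SVP in the gas phase.

The choice of method comes next. With the saddle point and the minima on both sides kept as optimised at B3LYP-D3(BJ)/def2-SVP, the barrier in electronic energy above the reactant at its lowest located minimum in the gas phase comes to 22.6 kcal/mol at B3LYP-D3(BJ)/def2-SVP, 28.5 kcal/mol at M06-2X/6-31G(d), 29.3 kcal/mol at M06-2X/def2-TZVP, 26.8 kcal/mol at PBE0-D3(BJ)/def2-SVP and 30.7 kcal/mol at ωB97M-V/def2-TZVP. Those figures can also be read as shifts from the method used for the geometries. Set against B3LYP-D3(BJ)/def2-SVP, M06-2X/6-31G(d)//B3LYP-D3(BJ)/def2-SVP raises the barrier, counted from the reactant at its lowest located minimum, by 5.9 kcal/mol, both in electronic energy in the gas phase. In the same way, set against B3LYP-D3(BJ)/def2-SVP, M06-2X/def2-TZVP//B3LYP-D3(BJ)/def2-SVP raises the barrier, counted from the reactant at its lowest located minimum, by 6.7 kcal/mol, both in electronic energy in the gas phase. Likewise, set against B3LYP-D3(BJ)/def2-SVP, PBE0-D3(BJ)/def2-SVP//B3LYP-D3(BJ)/def2-SVP raises the barrier, counted from the reactant at its lowest located minimum, by 4.2 kcal/mol, both in electronic energy in the gas phase.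

Continuum media come last. Going from the gas phase to a conductor-like polarizable continuum model of acetonitrile at B3LYP-D3(BJ)/def2-SVP, in electronic energy, moves the barrier, counted from the reactant at its lowest located minimum, by 0.4 kcal/mol, which counts as about the same. Next, going from the gas phase to the SMD (solvation model based on density) continuum model of acetonitrile at B3LYP-D3(BJ)/def2-SVP, in electronic energy, moves the barrier, counted from the reactant at its lowest located minimum, by 0.4 kcal/mol, which counts as about the same. The third case is this: going from the gas phase to a conductor-like polarizable continuum model of toluene at B3LYP-D3(BJ)/def2-SVP, in electronic energy, moves the barrier, counted from the reactant at its lowest located minimum, by 0.1 kcal/mol, which counts as about the same. The fourth completes the set: going from the gas phase to the SMD (solvation model based on density) continuum model of toluene at B3LYP-D3(BJ)/def2-SVP, in electronic energy, moves the barrier, counted from the reactant at its lowest located minimum, by 0.5 kcal/mol, which counts as about the same.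

What remains is where the step leads. The opening has a reaction energy of 19.1 kcal/mol in electronic energy between the separate, relaxed molecules of the two sides at ωB97M-V/def2-TZVP//B3LYP-D3(BJ)/def2-SVP in the gas phase. The blind forecast of 12.0 kcal/mol for the reaction energy in electronic energy between the separate, relaxed molecules of the two sides at ωB97M-V/def2-TZVP//B3LYP-D3(BJ)/def2-SVP in the gas phase lies 7.1 kcal/mol under the calculated value. The path has a reaction energy of 23.9 kcal/mol in electronic energy between the minima at the two ends of the path at ωB97M-V/def2-TZVP//B3LYP-D3(BJ)/def2-SVP in the gas phase. The step also shows a reaction energy of 18.6 kcal/mol in electronic energy between the minima at the two ends of the path at B3LYP-D3(BJ)/def2-SVP in the gas phase.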